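Start with what the drawing alone can vouch for: `COC(=O)C[N+:4](=[CH2:6])[O-:7].C1CC1[CH:8]=[CH2:9]>>COC(=O)C[N:4]1[CH2:6][C@H:8](C2CC2)[CH2:9][O:7]1`. N4 carries a formal positive charge and O7 a formal negative one, and C6 is a methylene end double-bonded to N4. A methyl ester group stands on the side chain, one methylene away from N4. In the other molecule, C8 bears the cyclopropyl group and C9 is a methylene end. C6-C8 forms and O7-C9 forms, so a ring of five atoms closes: N4, C6, C8, C9 and O7. C6-N4 drops to a single bond, and C8-C9 drops to a single bond. The step drawn here, read from left to right, is a 1,3-dipolar cycloaddition of a nitrone to an alkene. The transition state in the calculation is endo, with cyclopropyl as the reference group.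

How high is the barrier, then? And what does that word mean here: which kind of energy, counted from where? Does the number stay put when the level changes? What follows is electronic energy at ωB97M-V/def2-TZVP on geometries from B3LYP-D3(BJ)/def2-SVP in the gas phase, with each barrier counted from the separated molecules, wherever nothing else is named. The calculation places the saddle point at a 13.8 kcal/mol barrier above the separated molecules, in electronic energy at ωB97M-V/def2-TZVP//B3LYP-D3(BJ)/def2-SVP in the gas phase.

Is one electronic number all that has to be known? Vibrations have been left out of it so far. Next comes a 15.2 kcal/mol barrier above the separated molecules, in electronic energy with zero-point energy at ωB97M-V/def2-TZVP//B3LYP-D3(BJ)/def2-SVP in the gas phase. With the thermal terms of enthalpy, the step shows a 14.5 kcal/mol barrier above the separated molecules, in enthalpy at ωB97M-V/def2-TZVP//B3LYP-D3(BJ)/def2-SVP in the gas phase.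

The free energy of activation is the difference in Gibbs free energy between the saddle point and the starting molecules, each in a stated standard state. Treating every mode as harmonic, the calculation arrives at a 27.8 kcal/mol barrier above the separated molecules, in free energy (harmonic, 1 atm) at ωB97M-V/def2-TZVP//B3LYP-D3(BJ)/def2-SVP in the gas phase. Does the handling of the low modes matter? Their treatment brings a 28.8 kcal/mol barrier above the separated molecules, in free energy (low modes after Grimme, 1 atm) at ωB97M-V/def2-TZVP//B3LYP-D3(BJ)/def2-SVP in the gas phase. And the choice of standard state? The harmonic route now gives a 25.9 kcal/mol barrier above the separated molecules, in free energy (harmonic, 1 M) at ωB97M-V/def2-TZVP//B3LYP-D3(BJ)/def2-SVP in the gas phase, and the low-mode route gives a 26.9 kcal/mol barrier above the separated molecules, in free energy (low modes after Grimme, 1 M) at ωB97M-V/def2-TZVP//B3LYP-D3(BJ)/def2-SVP in the gas phase.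

All of this rests on a single level. What happens to the electronic barrier if the structures are held fixed and the level is exchanged? One set of structures, the saddle point and the minima on both sides as optimised at B3LYP-D3(BJ)/def2-SVP, gives a barrier in electronic energy above the separated molecules in the gas phase of 8.2 kcal/mol at B3LYP-D3(BJ)/def2-SVP, 14.7 kcal/mol at M06-2X/def2-TZVP, 11.1 kcal/mol at PBE0-D3(BJ)/def2-TZVP and 13.8 kcal/mol at ωB97M-V/def2-TZVP. How far does each new level sit from the geometry's own? Set against B3LYP-D3(BJ)/def2-SVP, M06-2X/def2-TZVP//B3LYP-D3(BJ)/def2-SVP raises the barrier, counted from the separated molecules, by 6.5 kcal/mol; both barriers are in electronic energy in the gas phase. In the same comparison, set against B3LYP-D3(BJ)/def2-SVP, PBE0-D3(BJ)/def2-TZVP//B3LYP-D3(BJ)/def2-SVP raises the barrier, counted from the separated molecules, by 2.9 kcal/mol; both barriers are in electronic energy in the gas phase.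

Where does the step lead? The path has a -21.9 kcal/mol reaction energy between the minima at the two ends of the path, in electronic energy at B3LYP-D3(BJ)/def2-SVP in the gas phase. The path also has a -28.1 kcal/mol reaction energy between the minima at the two ends of the path, in electronic energy at ωB97M-V/def2-TZVP//B3LYP-D3(BJ)/def2-SVP in the gas phase.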